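`O=[S@:3](c1ccccc1F)[O:6][CH2:7][C:2](Cl)=[CH2:8]`

Both reactions share the same reacting core. S3 carries a doubly bonded oxygen and is joined through O6 to the methylene carbon C7; C7 is bonded to C2, which bears the chlorine, and C2 is doubly bonded to the methylene end C8. The 2-fluorophenyl member is drawn as `O=[S@:3](c1ccccc1F)[O:6][CH2:7][C:2](Cl)=[CH2:8]>>O=[S:3](c1ccccc1F)([CH2:8][C:2](Cl)=[CH2:7])=[O:6]`, and the isobutyl member as `CC(C)C[S@@:3](=O)[O:6][CH2:7][C:2](Cl)=[CH2:8]>>CC(C)C[S:3](=O)([CH2:8][C:2](Cl)=[CH2:7])=[O:6]`. In both, C8-S3 forms and C7-O6 breaks in the same step. As drawn, C2-C7 rises to a double bond, C8-C2 drops to a single bond, and O6-S3 rises to a double bond. At the transition state the reacting atoms form a ring of five atoms.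

The one change is the group on S3: 2-fluorophenyl in one member, isobutyl in the other. S3 is an atom that gains a bond, and the varied group stands directly on it. What does this exchange do to the barrier? How far do the two bonds at the reacting atoms come in each member, what charge sits on S3, and where does the step end?

The setting, unless another is named: electronic energy, ωB97M-V/def2-TZVP//B3LYP-D3(BJ)/def2-SVP, the gas phase, with a barrier measured from the reactant at its lowest located minimum. From the isobutyl member to the 2-fluorophenyl member the barrier in electronic energy above the reactant at its lowest located minimum at ωB97M-V/def2-TZVP//B3LYP-D3(BJ)/def2-SVP in the gas phase goes up by 2.1 kcal/mol, from 38.1 kcal/mol to 40.2 kcal/mol.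

The transition states come next. By bond order is meant the Wiberg bond order in the IAO basis, by charge the IAO charge, at B3LYP-D3(BJ)/def2-SVP. How far has C8-S3, the bond at the atom bearing the varied group, come in each member, set against C7-O6? C7-O6 is further along than C8-S3 at the transition state of the isobutyl member, and at the transition state of the 2-fluorophenyl member, C7-O6 is further along than C8-S3. The two members are about the same in the share of its change in bond order that C8-S3 has made, the share of its change in bond order that C7-O6 has made, the charge on C8, the charge on C7 and the charge on O6, all at the transition state. On the position along the path, the transition state is central in both members.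

The atom that bears the varied group remains to be examined. In the calculation, the charge on S3 at the transition state of the 2-fluorophenyl member, 1.47 e, is more positive than that at the transition state of the isobutyl member, 1.42 e. At the end of the step, the reaction energy in electronic energy between the reactant and the product, each at its lowest located minimum at ωB97M-V/def2-TZVP//B3LYP-D3(BJ)/def2-SVP in the gas phase for the 2-fluorophenyl member, -8.0 kcal/mol, is higher than that for the isobutyl member, -10.2 kcal/mol. The barrier can be read once more from the geometry calculation, where the barrier in electronic energy above the reactant at its lowest located minimum at B3LYP-D3(BJ)/def2-SVP in the gas phase for the isobutyl member, 37.4 kcal/mol, is lower than that for the 2-fluorophenyl member, 40.2 kcal/mol.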